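Two new bonds have to be made in `COC(=O)C[N+:9](=[CH2:6])[O-:7].C[C:3](CO)=[CH2:8]>>COC(=O)C[N:9]1[CH2:6][C@@:3](C)(CO)[CH2:8][O:7]1`: C6-C3 and O7-C8. As drawn, from left to right, this step is a 1,3-dipolar cycloaddition of a nitrone to an alkene. Each new bond joins an end of one reactant to an end of the other. In the nitrone, C6 is a methylene carbon doubly bonded to N9. N9 carries the formal positive charge and a side chain with the ester group, and O7, bonded to N9, carries the formal negative charge. In the alkene, C8 is the methylene end of the double bond, and C3 bears a methyl group and a hydroxymethyl group. C6-N9 drops to a single bond, and C3-C8 drops to a single bond. The drawn product holds a ring of five atoms, and neither formal charge remains. Going round that ring, one meets N9, C6, C3, C8 and O7, and O7 is bonded back to N9. C3 ends up bonded to four carbon atoms. The transition state in this calculation is the exo form, with the methyl group as the reference group.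

Three matters stay open from the drawing alone: where the transition state lies on the path, how high it stands, and how far the forming bonds have come there. One convention covers the energies. Throughout, the setting, unless another is named: electronic energy, B3LYP-D3(BJ)/def2-SVP, the gas phase, with a barrier measured from the complex of the two partners. Bond orders are Wiberg bond orders in the IAO basis.

The pairs to watch are C6 with C3 and O7 with C8. Once 1% of the stretch of the path in which the bonds change lies behind, the electronic energy at B3LYP-D3(BJ)/def2-SVP in the gas phase has come to 6.0 kcal/mol above the complex of the two partners; C6-C3 measures 2.74 Å (bond order 0.05), O7-C8 measures 2.54 Å (0.06).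

Where does the transition state lie? The transition state is reached at 50% of the stretch of the path in which the bonds change. How high is the climb to it? The climb comes out as a barrier of 16.8 kcal/mol at B3LYP-D3(BJ)/def2-SVP in the gas phase, in electronic energy, above the complex of the two partners, beside a barrier of 20.1 kcal/mol at ωB97M-V/def2-TZVP//B3LYP-D3(BJ)/def2-SVP in the gas phase, in electronic energy, above the complex of the two partners. How far have the two forming bonds come there? Early or late is judged here by the bond orders: on average the two forming bonds have come 40% of their way at the transition state (early under 40%, late over 60%), which makes it central; the place on the way, in per cent of the stretch, is a second measure. Along the path the bonds change in one stage.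

Beyond the saddle point, the same pairs, C6 with C3 and O7 with C8, come up again. Once 73% of the stretch of the path in which the bonds change lies behind, the electronic energy at B3LYP-D3(BJ)/def2-SVP in the gas phase has come to 8.5 kcal/mol above the complex of the two partners; C6-C3 measures 1.86 Å (bond order 0.73), O7-C8 measures 1.88 Å (0.66). From the point at 73% of that stretch the energy has 30.2 kcal/mol yet to fall to the minimum at the product end of the path. The step carries a reaction energy of -21.7 kcal/mol at B3LYP-D3(BJ)/def2-SVP in the gas phase, in electronic energy, between the minima at the two ends of the path.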